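Let us begin with what the forecaster had in front of it. It saw the two drawn structures, the list of bonds that change, and the method and medium to be used. It saw no energy, no length and no bond order. You are in the same position for the next few minutes, so look at the drawing with me: `O/[N:5]=[O+:9]\[CH2-:4].[H][H]>>O[NH:5][O:9][CH3:4]`.

What can you read off it? Partner A is `[CH2-:4]/[O+:9]=[N:5]\O`, which bears C4, N5 and O9, and partner B is `[H][H]`, which bears Ha and Hb. In partner A the carbon C4 carries a formal negative charge and its neighbour O9 a formal positive one, and O9 is drawn with a double bond to N5, which bears a hydroxyl group. In the product every atom is drawn neutral. C4-Ha forms, N5-Hb forms, and Hb-Ha breaks. Count the reacting atoms, C4, O9, N5, Hb and Ha, and you have a ring of five atoms at the transition state.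

Now the reasoning from the drawing alone. The forecaster reasoned that the charge-separated reactant lies high in energy. It reasoned that the neutral product should therefore give the step a large driving force. From that it expected an early transition state, with the dihydrogen bond only slightly stretched and the new bond to carbon still long. The forecaster pictured the carbon end as a strong nucleophile pushing into the antibonding orbital of the hydrogen molecule, and it pictured the nitrogen end as a good acceptor. The forecaster concluded that the electrons should reorganise smoothly and that the barrier should be moderate.

So much for the drawing; on to the optimised saddle point. Where does the dihydrogen bond stand? It starts with Hb-Ha at 0.76 Å at the reactant end of the path, and the saddle point has Hb-Ha at 0.88 Å at the transition state. On that distance, the forecast of 0.95 Å for Hb-Ha came out 0.07 Å too long, which counts as a hit. And the new bond to carbon? The optimised structure shows C4-Ha at 1.75 Å, against C4-Ha at 1.11 Å at the product end of the path. The blind forecast of 1.55 Å for C4-Ha at the transition state came out 0.20 Å too short. The other new bond is found with N5-Hb at 1.67 Å.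

Lengths are one measure; how far have the bonds come in bond order? A word on the bookkeeping: the bond orders are of Wiberg's kind, in the IAO basis and the charges are IAO charges, at B3LYP-D3(BJ)/def2-SVP. By that measure C4-Ha stands at 29% of its change in bond order at the transition state, N5-Hb stands at 30% of its change in bond order and Hb-Ha stands at 33% of its change in bond order. The calculation adds that the three forming and breaking bonds have made 31% of their change in bond order on average. As to the place of the saddle point on the path, the blind forecast that the transition state would be early holds: the saddle point is early.

What does the climb consist of? Here we need energies, and the convention is this: barriers are counted from the separated molecules; unless something else is named they are given in electronic energy, in the gas phase, at ωB97M-V/def2-TZVP//B3LYP-D3(BJ)/def2-SVP. Bending partner A takes 18.3 kcal/mol of electronic energy to distort partner A into its transition-state shape at B3LYP-D3(BJ)/def2-SVP in the gas phase. Stretching the hydrogen molecule takes 4.7 kcal/mol of electronic energy to distort partner B into its transition-state shape at B3LYP-D3(BJ)/def2-SVP in the gas phase. Against these two costs stands an electronic interaction energy of -11.2 kcal/mol between the two distorted partners at the transition state at B3LYP-D3(BJ)/def2-SVP in the gas phase.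

How high is the barrier itself? Two of the methods come out with an 11.7 kcal/mol barrier in electronic energy above the separated molecules at B3LYP-D3(BJ)/def2-SVP in the gas phase and a 12.5 kcal/mol barrier in electronic energy above the separated molecules at M06-2X/def2-TZVP//B3LYP-D3(BJ)/def2-SVP in the gas phase. The third method yields an 11.0 kcal/mol barrier in electronic energy above the separated molecules at ωB97M-V/def2-TZVP//B3LYP-D3(BJ)/def2-SVP in the gas phase. Set against this value, the blind forecast of 20.0 kcal/mol for the barrier in electronic energy above the separated molecules at ωB97M-V/def2-TZVP//B3LYP-D3(BJ)/def2-SVP in the gas phase came out 9.0 kcal/mol too high.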